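`O=C(C(F)(F)F)/[CH:5]=[S+:9]/[O-:3].COC(=O)CC[C:6]#[CH:1]`

Notes to self on this step. Bonds to make: C5-C6 and O3-C1, in `O=C(C(F)(F)F)/[CH:5]=[S+:9]/[O-:3].COC(=O)CC[C:6]#[CH:1]>>COC(=O)CC[C:6]1=[CH:1][O:3][S:9][C@H:5]1C(=O)C(F)(F)F`. C5-S9 drops to a single bond, and C6-C1 drops to a double bond. S9 stays bonded to both C5 and O3 in the product, so the new ring runs C5, C6, C1, O3, S9: five atoms. C6 carries the chain with the methyl ester, C1 keeps its hydrogen, and C5 keeps its hydrogen and the carbonyl group bearing the trifluoromethyl group.

As drawn, from left to right, this step is a 1,3-dipolar cycloaddition of a sulfine (a thiocarbonyl oxide) to an alkyne. This sulfine has two forms, and this step starts from the one with the larger group on carbon across from the oxygen; its barrier and reaction energy count from that form alone.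

The saddle point and the minima on both sides were optimised at B3LYP-D3(BJ)/def2-SVP; the other two levels are single points on those geometries. At the saddle point the reacting atoms form a ring of five atoms. The carbonyl group on C5 is s-trans, with its oxygen on the side of its bond to C5 away from the double bond C5-S9.

Open questions for this one saddle point: how high is the barrier at the geometry's own level, what do the two single-point levels give, and how far does each sit from the first number?

The level is B3LYP-D3(BJ)/def2-SVP in the gas phase, the energies are given in electronic energy and a barrier is counted from the separated molecules, unless something else is named. First the barrier itself: the step has a barrier that comes to 9.0 kcal/mol in electronic energy above the separated molecules at B3LYP-D3(BJ)/def2-SVP in the gas phase. Next, a single point with another functional on the basis set of the geometry. The step then has a barrier that comes to 9.3 kcal/mol in electronic energy above the separated molecules at PBE0-D3(BJ)/def2-SVP//B3LYP-D3(BJ)/def2-SVP in the gas phase. Last, a single point that changes both functional and basis set. Here the step has a barrier that comes to 23.0 kcal/mol in electronic energy above the separated molecules at ωB97M-V/def2-TZVP//B3LYP-D3(BJ)/def2-SVP in the gas phase.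

Now the other end of the path, in the same order of levels. The step has a reaction energy that comes to -64.7 kcal/mol in electronic energy between the separate, relaxed molecules of the two sides at B3LYP-D3(BJ)/def2-SVP in the gas phase. The first single point gives a reaction energy that comes to -71.8 kcal/mol in electronic energy between the separate, relaxed molecules of the two sides at PBE0-D3(BJ)/def2-SVP//B3LYP-D3(BJ)/def2-SVP in the gas phase. The second gives a reaction energy that comes to -52.8 kcal/mol in electronic energy between the separate, relaxed molecules of the two sides at ωB97M-V/def2-TZVP//B3LYP-D3(BJ)/def2-SVP in the gas phase.

Back to the barrier, with each single point set against the geometry's own level. Going from B3LYP-D3(BJ)/def2-SVP to PBE0-D3(BJ)/def2-SVP//B3LYP-D3(BJ)/def2-SVP, in electronic energy in the gas phase, moves the barrier, counted from the separated molecules, by 0.3 kcal/mol: the two values count as about the same. For the second single point, going from B3LYP-D3(BJ)/def2-SVP to ωB97M-V/def2-TZVP//B3LYP-D3(BJ)/def2-SVP, in electronic energy in the gas phase, raises the barrier, counted from the separated molecules, by 14.0 kcal/mol.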